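Two bonds have to be made in `[CH2:7]=[NH+:1][CH2-:8].C[C:3]#[C:4]C1CCCC1>>C[C:3]1=[C:4](C2CCCC2)[CH2:8][NH:1][CH2:7]1`: C7-C3 and C8-C4. I read the rest off the drawing. C7-N1 drops to a single bond. C3-C4 goes from triple to double. C3 carries a methyl group and C4 carries the cyclopentyl ring, and each keeps its group. The new ring in the product has five atoms: N1, C7, C3, C4 and C8. The nitrogen ends up neutral, with a hydrogen on it.

The step drawn here, read from left to right, is a 1,3-dipolar cycloaddition of an azomethine ylide to an alkyne.

Now I fix the structures. The saddle point and the minima on both sides were optimised at B3LYP-D3(BJ)/def2-SVP. At the saddle point the reacting atoms form a ring of five atoms. Every other level here is a single point on those optimised structures. That leaves three questions. How high is the climb at the geometry's own level? What do the two other levels give? How far does each one stand from the geometry's own number?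

Unless something else is named, an energy here is an electronic energy at B3LYP-D3(BJ)/def2-SVP in the gas phase and a barrier is counted from the separated molecules. I start at the geometry's own level, where the calculation gives a 2.6 kcal/mol barrier above the separated molecules, in electronic energy at B3LYP-D3(BJ)/def2-SVP in the gas phase. The single point I take next yields a 4.4 kcal/mol barrier above the separated molecules, in electronic energy at ωB97M-V/def2-TZVP//B3LYP-D3(BJ)/def2-SVP in the gas phase. Then I change functional and basis set again and get a 4.1 kcal/mol barrier above the separated molecules, in electronic energy at ωB97X-D/def2-SVP//B3LYP-D3(BJ)/def2-SVP in the gas phase.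

What about the whole step, from reactants to the ring? I begin again at the geometry's own level, with a reaction energy that comes to -79.5 kcal/mol between the separate, relaxed molecules of the two sides, in electronic energy at B3LYP-D3(BJ)/def2-SVP in the gas phase. The next single point brings a reaction energy that comes to -84.5 kcal/mol between the separate, relaxed molecules of the two sides, in electronic energy at ωB97M-V/def2-TZVP//B3LYP-D3(BJ)/def2-SVP in the gas phase. The remaining one brings a reaction energy that comes to -88.4 kcal/mol between the separate, relaxed molecules of the two sides, in electronic energy at ωB97X-D/def2-SVP//B3LYP-D3(BJ)/def2-SVP in the gas phase.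

Now the shifts in the barrier, in the same order. Going from B3LYP-D3(BJ)/def2-SVP to ωB97M-V/def2-TZVP//B3LYP-D3(BJ)/def2-SVP, in electronic energy in the gas phase, raises the barrier, counted from the separated molecules, by 1.8 kcal/mol. I do the same for the remaining level: going from B3LYP-D3(BJ)/def2-SVP to ωB97X-D/def2-SVP//B3LYP-D3(BJ)/def2-SVP, in electronic energy in the gas phase, raises the barrier, counted from the separated molecules, by 1.5 kcal/mol.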